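As a synthetic chemist I start with what hangs on the reacting atoms in `C[C:7]#[N+:9][O-:1].COC[C:5]#[CH:4]>>COC[c:5]1[c:7](C)[n:9][o:1][cH:4]1`. C7 carries a methyl group and is triply bonded to N9, and N9 carries O1, with the positive charge drawn on N9 and the negative charge on O1. On the other partner, C5 carries the methoxymethyl group and C4, at the end of the alkyne, carries a hydrogen. Two bonds form, C7-C5 and O1-C4. The drawn product has a five-membered ring of C5, C7, N9, O1 and C4, so the methyl and methoxymethyl groups end up on neighbouring ring carbons, and C4 keeps its hydrogen beside O1.

The step drawn here, read from left to right, is a 1,3-dipolar cycloaddition of a nitrile oxide to an alkyne.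

At the saddle point the reacting atoms form a ring of five atoms. That saddle point and the minima on both sides were optimised at B3LYP-D3(BJ)/def2-SVP, and every other level here is a single point on those geometries. What barrier does each level give? What reaction energy goes with it? How far does each barrier stand from the one at the level of the optimisation? A barrier comes with its level attached, so I read each figure with its name on it.

For what comes next, unless something else is named, barriers are counted from the separated molecules and given in electronic energy, in the gas phase, at B3LYP-D3(BJ)/def2-SVP. On the structures as optimised, the starting figure is a barrier of 9.0 kcal/mol above the separated molecules, in electronic energy at B3LYP-D3(BJ)/def2-SVP in the gas phase. For the whole step, the calculation has a reaction energy of -82.2 kcal/mol between the separate, relaxed molecules of the two sides, in electronic energy at B3LYP-D3(BJ)/def2-SVP in the gas phase.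

On those geometries, the first of the other levels brings a barrier of 15.2 kcal/mol above the separated molecules, in electronic energy at B3LYP/def2-SVP//B3LYP-D3(BJ)/def2-SVP in the gas phase. The step as a whole comes to a reaction energy of -76.1 kcal/mol between the separate, relaxed molecules of the two sides, in electronic energy at B3LYP/def2-SVP//B3LYP-D3(BJ)/def2-SVP in the gas phase. In electronic energy in the gas phase, the change from B3LYP-D3(BJ)/def2-SVP to B3LYP/def2-SVP//B3LYP-D3(BJ)/def2-SVP raises the barrier, counted from the separated molecules, by 6.2 kcal/mol.

Swapping the basis set of that level brings a barrier of 13.9 kcal/mol above the separated molecules, in electronic energy at B3LYP/6-31G(d)//B3LYP-D3(BJ)/def2-SVP in the gas phase. Beside it stands a reaction energy of -80.0 kcal/mol between the separate, relaxed molecules of the two sides, in electronic energy at B3LYP/6-31G(d)//B3LYP-D3(BJ)/def2-SVP in the gas phase. In electronic energy in the gas phase, the change from B3LYP-D3(BJ)/def2-SVP to B3LYP/6-31G(d)//B3LYP-D3(BJ)/def2-SVP raises the barrier, counted from the separated molecules, by 4.9 kcal/mol.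

Now the optimisation's own functional returns with another basis set, giving a barrier of 12.4 kcal/mol above the separated molecules, in electronic energy at B3LYP-D3(BJ)/def2-TZVP//B3LYP-D3(BJ)/def2-SVP in the gas phase. The whole step there comes to a reaction energy of -76.1 kcal/mol between the separate, relaxed molecules of the two sides, in electronic energy at B3LYP-D3(BJ)/def2-TZVP//B3LYP-D3(BJ)/def2-SVP in the gas phase. In electronic energy in the gas phase, the change from B3LYP-D3(BJ)/def2-SVP to B3LYP-D3(BJ)/def2-TZVP//B3LYP-D3(BJ)/def2-SVP raises the barrier, counted from the separated molecules, by 3.4 kcal/mol.

A different functional with that basis set completes the round, with a barrier of 16.9 kcal/mol above the separated molecules, in electronic energy at M06-2X/def2-TZVP//B3LYP-D3(BJ)/def2-SVP in the gas phase. Its figure for the whole step is a reaction energy of -79.6 kcal/mol between the separate, relaxed molecules of the two sides, in electronic energy at M06-2X/def2-TZVP//B3LYP-D3(BJ)/def2-SVP in the gas phase. In electronic energy in the gas phase, the change from B3LYP-D3(BJ)/def2-SVP to M06-2X/def2-TZVP//B3LYP-D3(BJ)/def2-SVP raises the barrier, counted from the separated molecules, by 7.9 kcal/mol.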